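On the left stands cyclopropanecarbonitrile, a three-membered carbon ring with a cyano group on one of its carbons; the two carbons next to that one are plain methylene groups. With labels on the reacting atoms, the step is drawn as `C1C[CH:1]1[C:7]#[N:5]>>C1C[CH:1]1[N+:5]#[C-:7]`. The steps classed with this one are steps that start from one molecule, taken from two public data sets and computed anew; they share one pattern of bonds with it: a carbon-nitrogen bond forms and a carbon-carbon bond breaks. Membership goes by the changing bonds and by which of them share an atom, not by what else the molecule bears; the largest member has 10 non-hydrogen atoms.

C1 is the ring carbon that holds the cyano group, and its one remaining substituent is a hydrogen. C7 is the cyano carbon, bonded to C1 on one side and to N5 by a triple bond on the other. N5 is the terminal atom of the group, with no further neighbour. Neither C7 nor N5 carries a formal charge in the reactant. Two bonds change, both at C1: C7-C1 breaks and N5-C1 forms. The new bond uses the nitrogen end of the same cyano group whose carbon end holds the bond that breaks. The product is cyclopropyl isocyanide, in which N5 is the atom joined to the ring and bears a formal plus charge, while C7 is the terminal atom and bears a formal minus charge.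

Both barriers count from the minimum at the reactant end of the path, at B3LYP-D3(BJ)/def2-SVP, with geometries and harmonic frequencies of that level, as an ideal gas at 298.15 K and 1 atm; in this class one molecule passes through the saddle point. To reach a free energy of activation the electronic barrier is corrected for zero-point energy, for thermal enthalpy and, through minus the temperature times its change, for entropy. This step's barrier is 65.8 kcal/mol in electronic energy and 63.8 kcal/mol in free energy: a correction of -2.0 kcal/mol. 250 steps counted for the class: a median correction of -2.0 kcal/mol, four in five between -3.3 kcal/mol and -1.3 kcal/mol; this step's correction lies inside that range. A margin of 1.3 kcal/mol around the electronic barrier less 2.0 kcal/mol took in at least four in five of these steps: keep it for a further step. 65.8 kcal/mol less 2.0 kcal/mol leaves 63.8 kcal/mol; computed: 63.8 kcal/mol; the gap, 0.0 kcal/mol, lies inside the margin.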